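The bonds to be made and broken stand in the drawing: `CN(C)C(=O)c1c[c:10]([O:4][CH2:2][CH:7]=[CH2:3])[cH:8][cH:9][cH:11]1>>CN(C)C(=O)C1=C[C:10](=[O:4])[C@@H:8]([CH2:3][CH:7]=[CH2:2])[CH:9]=[CH:11]1`. C8-C3 forms and O4-C2 breaks. The step drawn here, read from left to right, is a Claisen-type [3,3]-sigmatropic rearrangement of an allyl vinyl or allyl aryl ether, sulfide or amine.

What else has to change? Read from the structures, O4 begins on the ring carbon C10 and on the methylene carbon C2 of the allyl chain, and C3 is the terminal carbon of that chain's double bond. C8 is a ring neighbour of C10, and it carries a hydrogen on both sides of the arrow. In the product, C10-O4 rises to a double bond, C2-C7 rises to a double bond, C7-C3 drops to a single bond and C8-C10 drops to a single bond. The allyl chain hangs from C8 by C3, and C2 is its new terminal carbon. At the saddle point, six of the eight labelled atoms form a ring, and its shape is a boat.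

All of that comes from the drawing. What has to be known next? How high is the saddle point, and is that height one number or several?

Unless something else is named, barriers are counted from the reactant at its lowest located minimum and given in electronic energy, in the gas phase, at ωB97M-V/def2-TZVP//B3LYP-D3(BJ)/def2-SVP. On that footing the calculation finds a barrier of 44.9 kcal/mol at ωB97M-V/def2-TZVP//B3LYP-D3(BJ)/def2-SVP in the gas phase, in electronic energy, above the reactant at its lowest located minimum.

That figure is bare electronic energy. What is the height once zero-point energy is counted? With it included, the step shows a barrier of 43.1 kcal/mol at ωB97M-V/def2-TZVP//B3LYP-D3(BJ)/def2-SVP in the gas phase, in electronic energy with zero-point energy, above the reactant at its lowest located minimum. And what of the thermal terms? Enthalpy comes in as a barrier of 42.9 kcal/mol at ωB97M-V/def2-TZVP//B3LYP-D3(BJ)/def2-SVP in the gas phase, in enthalpy, above the reactant at its lowest located minimum. Is free energy a further number again? The step carries a barrier of 43.7 kcal/mol at ωB97M-V/def2-TZVP//B3LYP-D3(BJ)/def2-SVP in the gas phase, in free energy (harmonic, 1 atm), above the reactant at its lowest located minimum. How much hangs on the treatment of the low modes? Their replacement gives a barrier of 43.5 kcal/mol at ωB97M-V/def2-TZVP//B3LYP-D3(BJ)/def2-SVP in the gas phase, in free energy (low modes after Grimme, 1 atm), above the reactant at its lowest located minimum.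

One convention remains to be examined. A free energy for dissolved species is quoted at a standard state, the agreed reference concentration at which each species is taken to be present. Quoted that way, the harmonic free energy shows a barrier of 43.7 kcal/mol at ωB97M-V/def2-TZVP//B3LYP-D3(BJ)/def2-SVP in the gas phase, in free energy (harmonic, 1 M), above the reactant at its lowest located minimum. The low-mode treatment, quoted the same way, shows a barrier of 43.5 kcal/mol at ωB97M-V/def2-TZVP//B3LYP-D3(BJ)/def2-SVP in the gas phase, in free energy (low modes after Grimme, 1 M), above the reactant at its lowest located minimum.

Where does the step lead? The path ends with a 10.5 kcal/mol reaction energy at ωB97M-V/def2-TZVP//B3LYP-D3(BJ)/def2-SVP in the gas phase, in electronic energy, between the minima at the two ends of the path. The same path also carries an 11.6 kcal/mol reaction energy at B3LYP-D3(BJ)/def2-SVP in the gas phase, in electronic energy, between the minima at the two ends of the path.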